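A: The step as drawn is `CC(C)(C(=O)N1CCN(C(=O)/[CH:5]=[CH:6]/c2ccc(C(F)(F)F)cc2)C1=O)C.C1[CH:1]=[CH:2][CH:3]=[CH:9]1>>N1(C(=O)C(C)(C)C)C(=O)N(CC1)C([C@@H:5]1[C@@H:1]2C[C@H:9]([C@H:6]1c1ccc(C(F)(F)F)cc1)[CH:3]=[CH:2]2)=O`. The forecaster's first thought was that the cyclopentadiene should be locked in the reactive shape and should pay little organisational cost.

B: What did it have to go on?

A: The forecaster was shown the drawings, the changing bonds, the method and what was asked, and no number.

B: And what is the step?

A: This is a Diels-Alder reaction.

B: Read the structures for me.

A: The new bonds are C6-C9 and C5-C1. C5 bears a carbonyl group, and C6 bears the aryl ring with its trifluoromethyl group.

B: What did the forecaster make of the alkene?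

A: The forecaster reasoned that the acyl imide would withdraw electrons from the alkene. It thought that the trifluoromethyl group would help further.

B: Anything on the other side of the ledger?

A: The forecaster argued that the two substituents on the alkene should count against the reaction. It reasoned that the new bonds would sacrifice the conjugation of the alkene with the aryl ring and the carbonyl group. It judged that the imide would be only a moderate activator. The aryl group was thought to add hindrance at C6. From these points the forecaster inferred a figure for the barrier.

B: How did it picture the transition state?

A: The forecaster reasoned that the carbonyl group would polarise the alkene and would make C6 the more electrophilic end. It expected C6-C9 to be the shorter of the two new bonds.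

B: Does the aryl group on C6 alter that?

A: The forecaster thought that the aryl group would temper the gap. It reasoned that the group would hinder approach at C6 and would stabilise developing character there. The forecaster expected a smaller gap than a simple acrylic partner would give.

B: On to the calculation, then. How high does the barrier lie?

A: The source of both geometries and energies is OrbMol v2, a neural network potential. The potential was fitted to ωB97M-V/def2-TZVPD. A small network trained on like steps at the potential's target DFT level corrected geometries and energies alike. Barriers are counted from the partners' complex, in gas-phase electronic energy. The calculation returns a barrier of 18.9 kcal/mol. The blind guess of 18.0 kcal/mol for the barrier lies 0.9 kcal/mol under the calculated value. The start is one located arrangement of the partners, in one conformer, which need not be the lowest.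

B: And the energy of the step as a whole?

A: The whole step carries a reaction energy that comes to -19.7 kcal/mol between the minima at either end.

B: Now the bonds that the reactants bring with them.

A: In the reactants C5-C6, C9-C3 and C2-C1 are drawn double and C3-C2 is drawn single. In the product C3-C2 is drawn double, and C5-C6, C9-C3 and C2-C1 are drawn single. The charges and the Wiberg bond orders come from GFN2-xTB. The alkene shows C5-C6 with a bond order of 1.42 in the transition structure. The ring of the cyclopentadiene shows C9-C3 with a bond order of 1.43, C3-C2 with a bond order of 1.41 and C2-C1 with a bond order of 1.46.

B: And the new bonds?

A: They carry C6-C9 with a bond order of 0.34 and C5-C1 with a bond order of 0.29. The product has C6-C9 measuring 1.57 Å at the path's product end and C5-C1 measuring 1.58 Å at the path's product end.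

B: What are their lengths at the saddle point?

A: The computed structure has C6-C9 of length 2.15 Å at the saddle. The guess of 2.14 Å for C6-C9 is 0.01 Å shorter than the calculated value. The other new bond shows C5-C1 of length 2.26 Å in the transition state. The forecast of 2.35 Å for C5-C1 is 0.09 Å longer than the calculated value. The carbonyl group on the alkene lies away from the diene (exo), and the other approach is not told here.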